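The forecaster could see the drawn structures, the bonds that change, the level, the medium and what was being asked. It could see no number from the calculation: no energy, no distance, no bond order. That is a familiar spot for anyone who makes molecules: a drawing, a pencil and a question about what the thing will do.

The step as drawn is `CCC[C@:7]12C(C)=[CH:3][C@H:1]([N:2]=[N:9]1)[N:6]=[N:10]2>>CCC[c:7]1c(C)[cH:3][cH:1][n:2][n:9]1.[N:6]#[N:10]`.

As drawn, from left to right, this step is a retro-Diels-Alder loss of dinitrogen from the bicyclic adduct of an azine and an alkyne.

Start with the cage. `CCC[C@:7]12[N:10]=[N:6][C@H:1]([CH:3]=C1C)[N:2]=[N:9]2` has two bridgehead carbons, C7 and C1, with three two-atom bridges between them. One bridge is made of carbon: the alkene carbon that carries the methyl group, and C3. Another is the pair N2 and N9. The third is the pair N6 and N10. C7 also carries the propyl group, and C1 carries a hydrogen. Two bonds break, C7-N10 and N6-C1, and the third bridge leaves as `N#N`. What stays behind is `CCC[c:7]1[n:9][n:2][cH:1][cH:3]c1C`, a six-membered aromatic ring with N2 and N9 next to each other and the propyl and methyl groups on neighbouring carbons.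

Anyone holding that drawing has three things to settle: how high the climb is, where on the path the transition state falls, and how long the two breaking bonds are there.

The forecaster reasoned that a very stable triple-bonded molecule would leave and that a new aromatic ring would form in the same motion. It argued that relief of the cage would add to that driving force. The forecaster concluded that the step should go easily, and it put a figure on the barrier from that reasoning. From such a strongly exothermic step the forecaster expected an early transition state. The forecaster pictured both breaking bonds as stretched at that point. The forecaster reasoned that positive character would be better stabilised at the fully substituted C7. C7-N10 should therefore be the longer breaking bond, and N6-C1 should lag slightly at the hydrogen-bearing C1.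

Now to the calculation, and to the energy of the step. Unless something else is named, barriers are counted from the minimum at the reactant end of the path and given in electronic energy with zero-point energy, in the gas phase, at M06-2X/def2-TZVP//B3LYP-D3(BJ)/def2-SVP.

The balance for the step is a reaction energy of -67.0 kcal/mol at M06-2X/def2-TZVP//B3LYP-D3(BJ)/def2-SVP in the gas phase, in electronic energy with zero-point energy, between the minima at the two ends of the path.

For the climb, the calculation gives a 0.8 kcal/mol barrier at M06-2X/def2-TZVP//B3LYP-D3(BJ)/def2-SVP in the gas phase, in electronic energy with zero-point energy, above the minimum at the reactant end of the path. The blind forecast of 15.0 kcal/mol for the barrier in electronic energy with zero-point energy above the minimum at the reactant end of the path at M06-2X/def2-TZVP//B3LYP-D3(BJ)/def2-SVP in the gas phase was 14.2 kcal/mol too high.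

Next come the two bonds that hold the departing pair in the cage. The optimised structures have C7-N10 measuring 1.53 Å at the reactant end of the path and C7-N10 measuring 1.68 Å at the transition state. The forecast of 2.15 Å for C7-N10 was 0.47 Å too long.

Across the cage, the computed structures have N6-C1 measuring 1.52 Å at the reactant end of the path, then N6-C1 measuring 1.68 Å at the transition state. The forecast of 2.05 Å for N6-C1 was 0.37 Å too long. C7-N10 at the transition state, 1.68 Å, and N6-C1, 1.68 Å, are about the same.

Lengths are one way to follow a bond, and a second gauge helps. For the rest of this reading, by bond order is meant the Wiberg bond order in the IAO basis, by charge the IAO charge, at B3LYP-D3(BJ)/def2-SVP.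

In the departing pair, the structure has N10-N6 with a bond order of 2.19 at the transition state. The nitrogen pair that stays shows N2-N9 with a bond order of 1.82. Around the ring that remains, the same structure shows C7-N9 with a bond order of 1.02, C1-N2 with a bond order of 1.04 and C1-C3 with a bond order of 1.09.

Seen as a whole, the path has a single stage, and along the path N6-C1 and C7-N10 change together. At the transition state, C7-N10 and N6-C1 are about equally far along, with a synchronicity of 0.99 at the transition state.

The two breaking bonds themselves stand at C7-N10 with a bond order of 0.70 at the transition state and N6-C1 with a bond order of 0.72. Set against the whole path, C7-N10 stands at 22% of its change in bond order, and N6-C1 stands at 21% of its change in bond order. The two breaking bonds have made 22% of their change in bond order on average.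

As to where the transition state falls on the path, the blind forecast that the transition state would be early holds: this is an early transition state.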